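Two molecules go in and one comes out: `C=CC[N+:6](=[CH2:4])[O-:2].C[C:1]#[C:5]C=O>>C=CC[N:6]1[CH2:4][C:5](C=O)=[C:1](C)[O:2]1`. Start with what hangs on the reacting atoms. In the left-hand molecule, N6 carries an allyl group and stands between O2 and C4, with a formal plus charge on N6 and a formal minus charge on O2. C4 is a plain methylene end, two hydrogens and nothing else, tied to N6 by a double bond. The left-hand molecule is a nitrone. In the right-hand molecule, C1 and C5 share a triple bond; C1 carries a methyl group and C5 carries an aldehyde group. So this alkyne has a different group on each end, and the drawing tells you which end goes where: C4 pairs with C5, and O2 pairs with C1. The aldehyde-bearing carbon lands next to the methylene carbon, and the methyl-bearing carbon lands on oxygen.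

Now walk across the arrow. Two bonds form, C4-C5 and O2-C1, in the same step. C4-N6 drops to a single bond, and C5-C1 drops to a double bond. N6-O2 is drawn single on both sides of the arrow. The product has a five-membered ring that runs O2, N6, C4, C5, C1 and back to O2, with the formal charges gone. The double bond inside that ring is C5-C1, so the aldehyde group ends up on one alkene carbon and the methyl group on the other. The allyl group stays on N6, and its own carbon-carbon double bond is drawn unchanged in the product. At the saddle point the reacting atoms form a ring of five atoms. How high is that step?

Energies are electronic, at B3LYP-D3(BJ)/def2-SVP; the barrier is counted from the complex of the two partners; each number in a solvent rests on single points at the gas-phase geometries and is set against the gas phase; 0.5 kcal/mol or less counts as about the same. For the step as drawn, the calculation finds a barrier of 12.3 kcal/mol in the gas phase. For acetonitrile, the conductor-like model lowers the barrier by 0.2 kcal/mol; SMD lowers it by 0.3 kcal/mol: both count as about the same as in the gas phase. For toluene, the conductor-like model lowers the barrier by 0.1 kcal/mol; SMD leaves it unchanged to the tenth of a kcal/mol: both count as about the same as in the gas phase. Acetonitrile and toluene leave the barrier about where the other does, 0.1 kcal/mol apart, both in the conductor-like model. The charges are IAO charges. The labelled atoms are the ring atoms of the product, O2, N6 and C4 from the nitrone and C1 and C5 from the alkyne: at them C4-C5 and O2-C1 form, C4-N6 drops to a single bond and C5-C1 drops to a double bond. Signs aside, the labelled atoms bear 0.24 e less charge at the transition state than at the reactant end of the path. Of every 100 steps computed alike whose labelled atoms bear over 0.10 e less charge, signs aside, at the transition state, acetonitrile in the conductor-like model lowers the barrier in 31, leaves it about the same in 36 and raises it in 33: this step is one of the 36 with about the same barrier; in SMD acetonitrile leaves this step's barrier about the same.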